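`C=CC[N+:9](=[CH2:6])[O-:8].COC[C:2]#[C:7]C`

I start with the bonds that have to be made: C6-C7 and O8-C2. The step as drawn is `C=CC[N+:9](=[CH2:6])[O-:8].COC[C:2]#[C:7]C>>C=CC[N:9]1[CH2:6][C:7](C)=[C:2](COC)[O:8]1`.

I take the left partner. C6 is a methylene end, double-bonded to N9. N9 carries the formal plus charge. O8 is single-bonded to N9 and carries the formal minus charge. N9 also bears an allyl group. Now the right partner. C2 and C7 are joined by a triple bond. C7 bears a methyl group, and C2 bears a methoxymethyl group.

Now the right side of the arrow. C6 is bonded to C7, and O8 is bonded to C2. The ring there has five atoms: N9, C6, C7, C2 and O8. C6-N9 drops to a single bond. C7-C2 drops to a double bond. Both formal charges are gone. N9 and O8 stay joined in the ring. The double bond of the allyl group stands on both sides, and I set it aside. The methyl and methoxymethyl groups stay on their carbons.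

The step drawn here, read from left to right, is a 1,3-dipolar cycloaddition of a nitrone to an alkyne.

C6-C7 and O8-C2 are the two new bonds to watch along the path. I fix my conventions for positions and heights now. Unless something else is named, barriers are counted from the complex of the two partners and given in electronic energy, in the gas phase, at B3LYP-D3(BJ)/def2-SVP. Also, by bond order is meant the Wiberg bond order in the IAO basis, by charge the IAO charge.

Where does the transition state lie? 40% of the stretch of the path in which the bonds change lies before the transition state. How far have the bond changes come there? Judged by how far the bond changes have come at the transition state, 31% on average (under 40% early, over 60% late), the transition state is early; the per cent of the stretch says where it lies on the way, which is another measure. Along the path the bonds change in one stage.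

I turn to the height of the climb. How high does the transition state stand? The calculation gives a barrier that comes to 17.2 kcal/mol above the complex of the two partners, in electronic energy at B3LYP-D3(BJ)/def2-SVP in the gas phase, and the second level of theory gives a barrier that comes to 18.6 kcal/mol above the complex of the two partners, in electronic energy at ωB97M-V/def2-TZVP//B3LYP-D3(BJ)/def2-SVP in the gas phase.

Now I go on past the saddle point and look at the pair C6 and C7 and the pair O8 and C2. Once 49% of the stretch of the path in which the bonds change lies behind, the electronic energy at B3LYP-D3(BJ)/def2-SVP in the gas phase has come to 16.0 kcal/mol above the complex of the two partners; C6-C7 measures 2.04 Å (bond order 0.49), O8-C2 measures 2.09 Å (0.39).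

I stay with C6-C7 and O8-C2 and go on along the path. Once 97% of that stretch lies behind, the energy has come to -24.8 kcal/mol; C6-C7 measures 1.55 Å (bond order 0.96), O8-C2 measures 1.50 Å (0.93).

The path goes on beyond the point at 97% of that stretch: the energy there is still 16.1 kcal/mol above the minimum at the product end of the path. The step has a -40.9 kcal/mol reaction energy between the minima at the two ends of the path, in electronic energy at B3LYP-D3(BJ)/def2-SVP in the gas phase.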